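`[H]/N=[C:6](/C)[C@@H:7](C)[CH2:4][O:5]C`

Four reacting atoms, C4, O5, C6 and C7, make up the ring at the saddle point of this reaction: `[H]/N=[C:6](/C)[C@@H:7](C)[CH2:4][O:5]C>>C[CH:7]=[CH2:4].[H]/N=[C:6](/C)[O:5]C`. The bonds that change in this step: a carbon-oxygen bond forms, a carbon-carbon bond breaks, a carbon-oxygen bond breaks and a carbon-carbon single bond becomes a double bond; the members of its class, steps that start from one molecule, drawn from two public data sets and recomputed here, share this pattern. The sorting looks at the changing bonds and at which of them share an atom, at nothing beyond in the molecule; the members hold up to 10 non-hydrogen atoms.

The starting molecule, `[H]/N=[C:6](/C)[C@@H:7](C)[CH2:4][O:5]C`, is an open chain of eight non-hydrogen atoms that holds an imine and a methyl ether. C6 is the imine carbon: it carries a double bond to a nitrogen bearing one hydrogen, a methyl group, and a single bond to C7. C7 is a stereocentre, drawn with one configuration, and bears a hydrogen, a methyl group, C6 and the methylene carbon C4. C4 bears two hydrogens and O5, and O5 bears a methyl group, giving a methoxy group at that end of the chain. In this step C6-O5 forms, C7-C6 and C4-O5 break, and C7-C4 rises to a double bond. The step gives two molecules. One is propene, `[CH2:4]=[CH:7]C`, with C7-C4 as its new double bond; C4 is now a methylene end, and C7 bears a hydrogen and the methyl group. The other is the methyl imidate `[H]/N=[C:6](/C)[O:5]C`, whose new bond C6-O5 puts the methoxy group on C6 in the place of C7.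

One level throughout, B3LYP-D3(BJ)/def2-SVP, gas phase, geometries and harmonic frequencies included; in this class one molecule passes through the saddle point; each barrier is taken from the minimum at the reactant end of the path. The energy that vibrations keep at absolute zero, the zero-point energy, differs between starting point and saddle point: that difference is added to the electronic barrier. This step has an electronic barrier of 76.5 kcal/mol; with zero-point energy it stands at 72.7 kcal/mol: a correction of -3.8 kcal/mol. Among 325 steps of this class the correction runs from -4.3 kcal/mol to -2.0 kcal/mol in four cases of five, with -3.1 kcal/mol as its median; the step told here lies inside that range. With 3.1 kcal/mol taken off, the electronic barrier met the barrier with zero-point energy within 1.2 kcal/mol in at least four of five counted steps; the same serves for a further step of the class. Applied here the rule yields 73.4 kcal/mol, the calculation 72.7 kcal/mol; that leaves 0.7 kcal/mol, which is inside the margin.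

How often such an estimate holds was counted on some computed cases of the class; for further cases it may hold less often.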